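What can be read off the drawing before any number is asked for? The reactants are `C[C:1]1(O)C[C:7]1(NN)[OH:4]` and `[CH2:2]=[CH2:9]`; the product is `C[C:1](O)(C[C:7](NN)=[O:4])[CH2:9][CH3:2]`. In the first reactant C1 and C7 are two of the three atoms of a three-membered carbon ring. C1 carries a methyl group and a hydroxyl group. C7 carries a hydrazinyl group and the hydroxyl oxygen O4, which bears H4. The second reactant is a two-carbon alkene made of C2 and C9, with nothing but hydrogen on either carbon.

Which bonds have to change? O4-H4 breaks and C2-H4 forms, so the hydrogen has a different owner in the product. C1-C7 breaks, which opens the small ring, and C1-C9 forms. C7-O4 rises to a double bond, and C9-C2 drops to a single bond. The six reacting atoms O4, H4, C2, C9, C1 and C7 form a ring at the saddle point.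

What would one expect from the structures alone? The forecaster pictured a group transfer in which the ring bond would play the part usually played by a double bond. The forecaster reasoned that opening the small ring should push the step, and that the lone pairs on oxygen and nitrogen should steady C7 as its ring bond weakens. It reasoned that the plain alkene should keep the barrier from being low. The forecaster expected the hydrogen transfer to be the advanced part, with O4-H4 visibly stretched. It thought that the new carbon-carbon bond would still be long, because a bond to a fully substituted carbon should be slow to form. By change in bond order, O4-H4 was expected to be further along than C1-C9.

How long are the four bonds at the saddle point? The calculation gives 1.61 Å for C2-H4 and 2.49 Å for C1-C9 and 1.08 Å for O4-H4 and 2.10 Å for C1-C7 at the transition state. On the new carbon-carbon distance: the forecast of 2.20 Å for C1-C9 was 0.29 Å too short. On the oxygen-hydrogen distance: the forecast of 1.22 Å for O4-H4 was 0.14 Å too long, which counts as a hit.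

Lengths of different kinds of bond are awkward to set side by side, so what has to be known next is each bond's share of its change. One definition is needed here: the bond orders are of Wiberg's kind, in the IAO basis and the charges are IAO charges, at B3LYP-D3(BJ)/def2-SVP on the data set's geometries. On the ring bond and the new carbon-carbon bond: C1-C7 has made 65% of its change in bond order at the transition state, and C1-C9 has made 31% of its change in bond order. On the two bonds to hydrogen: O4-H4 has made 30% of its change in bond order, and C2-H4 has made 26% of its change in bond order. The ring bond stands apart from the rest: at the transition state, C1-C7 is further along than C1-C9, and C1-C7 is further along than O4-H4 at the transition state. So the forecaster's guess that the hydrogen transfer would be the advanced part did not hold. For the hydrogen, at the transition state, O4-H4 and C2-H4 are about equally far along. On O4-H4 against C1-C9: the blind forecast that O4-H4 would be further along than C1-C9 at the transition state stays open: the calculation does not settle it. Which side does the saddle point look like? On average the four forming and breaking bonds stand at 38% of their change in bond order at the transition state, and the transition state is early.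

Where does the charge sit when the ring bond has changed this much? The calculation puts 0.36 e on C7 at the transition state and 0.10 e on C1, and on the alkene carbons -0.26 e on C9 and -0.44 e on C2.

Only now the energies, and with them the question of what they are. A convention: what follows is electronic energy at B3LYP-D3/TZVP in the gas phase wherever nothing else is named, with each barrier counted from the separate reactants, each as the data set optimised it on its own. The RGD1 data set reports no path followed from this saddle point at a DFT level; it assigned the saddle point to this reaction with a trained classifier; the energies, at B3LYP-D3/TZVP, are the set's own, and the bond orders and charges are ours, at B3LYP-D3(BJ)/def2-SVP on the set's geometries. How high is the climb? The calculation gives a 33.2 kcal/mol barrier in electronic energy at B3LYP-D3/TZVP in the gas phase (above the separate reactants, each as the data set optimised it on its own). On the barrier: the blind forecast of 31.0 kcal/mol for the barrier in electronic energy at B3LYP-D3/TZVP in the gas phase (above the separate reactants, each as the data set optimised it on its own) was 2.2 kcal/mol too low. How do the two sides compare? The calculation gives a -67.7 kcal/mol reaction energy in electronic energy at B3LYP-D3/TZVP in the gas phase (between the molecules of the two sides, each as the data set optimised it on its own). For the way back, the calculation gives a reverse barrier of 101.0 kcal/mol in electronic energy at B3LYP-D3/TZVP in the gas phase (above the product as the data set optimised it on its own). A second calculation, at the more reliable ωB97M-V/def2-TZVP//B3LYP-D3(BJ)/def2-SVP and with each molecule at its lowest located minimum, gives this step a forward barrier of 41.0 kcal/mol.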